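Look at the two drawn structures before anything else. Partner A is `CC[C:1](C)=[N+:7]=[N-:5]`, which bears C1, N5 and N7, and partner B is `C[C:4]#[C:2]CO`, which bears C2 and C4. C1 carries an ethyl group and a methyl group and is tied to N7, which in turn is tied to the terminal nitrogen N5. On the other molecule C4 bears a methyl group and C2 a hydroxymethyl group, with a triple bond between them.

What has to happen? C1-C4 forms and N5-C2 forms, so a ring closes, and C1 ends up with four carbon or nitrogen neighbours in the product `CC[C@@]1(C)N=NC(CO)=C1C`.

What would you say from the drawings alone? The forecaster reasoned that the two alkyl groups make C1 the nucleophilic end of the three-atom unit. It reasoned that the methyl and hydroxymethyl groups leave the alkyne unactivated, so that the orbital match should be poor and the barrier should sit in the middle-to-upper range for this family. The forecaster thought that the terminal nitrogen is the weaker nucleophile. From that it expected the carbon-carbon bond to be further along than the nitrogen-carbon bond at the saddle point, and expected the carbon-carbon distance to be the shorter of the two.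

Now the geometry. The reacting atoms form a ring of five atoms at the saddle point, and the optimised structure has 2.29 Å for C1-C4 and 2.33 Å for N5-C2 at the transition state. On the carbon-carbon distance: the forecast of 2.25 Å for C1-C4 came out 0.04 Å too short, which counts as a hit. The forecast of 2.48 Å for N5-C2 came out 0.15 Å too long, which counts as a hit.

How far has each bond come? A word on definitions is needed here: the bond orders are of Wiberg's kind, in the IAO basis and the charges are IAO charges, at B3LYP-D3(BJ)/def2-SVP. In the calculation C1-C4 has made 28% of its change in bond order at the transition state, and N5-C2 has made 22% of its change in bond order. Regarding which of the two has progressed further, the blind forecast that C1-C4 would be further along than N5-C2 at the transition state has the numbers leaning in its favour: they put C1-C4 ahead, though not by enough on every measure for a firm call. Where does that place the saddle point along the path? This is an early transition state.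

Which partner gives electrons? Partner A has given up 0.11 e of charge at the transition state.

Only now do you ask how high the climb is. The convention comes with it: barriers are counted from the complex of the two partners; unless something else is named they are given in electronic energy, in the gas phase, at ωB97M-V/def2-TZVP//B3LYP-D3(BJ)/def2-SVP. The calculation finds an 18.8 kcal/mol barrier in electronic energy above the complex of the two partners at ωB97M-V/def2-TZVP//B3LYP-D3(BJ)/def2-SVP in the gas phase. As for the height, the blind forecast of 20.0 kcal/mol for the barrier in electronic energy above the complex of the two partners at ωB97M-V/def2-TZVP//B3LYP-D3(BJ)/def2-SVP in the gas phase came out 1.2 kcal/mol too high, which counts as a hit. And where does the step end? The closed ring is reached with a reaction energy of -55.3 kcal/mol in electronic energy between the minima at the two ends of the path at ωB97M-V/def2-TZVP//B3LYP-D3(BJ)/def2-SVP in the gas phase.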